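Student: Which bonds are made and broken in `CS[C:6](=[S:4])[O:3][C@@H:1]1CC[CH2:5]1>>CS[C:6]([SH:4])=[O:3].C1C[CH:5]=[CH:1]1`, and how high is its barrier?

Tutor: The bond H5-S4 has to form, and H5-C5 and C1-O3 have to break. The step drawn here, read from left to right, is a Chugaev elimination. The reactant, `CS[C:6](=[S:4])[O:3][CH:1]1CC[CH2:5]1`, is a xanthate ester on a cyclobutane ring. C1 is a ring carbon bearing O3, and O3 is joined to C6. C6 carries S4 as a thiocarbonyl sulfur and also a methylthio group. C5 is a ring neighbour of C1 and holds H5 among its hydrogens. At the saddle point the reacting atoms H5, S4, C6, O3, C1 and C5 form a ring of six atoms. The products are `[CH:5]1=[CH:1]CC1`, a cyclobutene whose new double bond joins C5 and C1, and `CS[C:6](=[O:3])[SH:4]`, in which C6 bears a double bond to O3 and S4, now a thiol sulfur, bears the former H5.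

On geometries from B3LYP-D3(BJ)/def2-SVP throughout: electronic energies in the gas phase, with barriers from the reactant at its lowest located minimum. The barrier of this step: 38.8 kcal/mol at B3LYP-D3(BJ)/def2-SVP; 37.6 kcal/mol at B3LYP-D3(BJ)/def2-TZVP; the move, -1.2 kcal/mol. Over 105 steps of the class, computed alike, that change has a median of -1.6 kcal/mol; its middle eight tenths run from -2.3 kcal/mol to -1.0 kcal/mol: this step lies inside that span. Take the barrier at B3LYP-D3(BJ)/def2-SVP of a next step computed alike and add the median of its class; the barrier at B3LYP-D3(BJ)/def2-TZVP should lie within 0.7 kcal/mol of that: of the steps counted, eight of ten or more bear that out. For this step the sum of 38.8 kcal/mol and the median is 37.2 kcal/mol; the barrier at B3LYP-D3(BJ)/def2-TZVP is 37.6 kcal/mol, 0.4 kcal/mol away, within the allowance; without the median the distance is 1.2 kcal/mol. This step belongs to the 105 steps counted.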